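Which bonds change in `CC(N)(C[CH:2](C)C)[C:5](C)=[O:6]>>CC1(N)C[C:2](C)(C)[C:5]1(C)[OH:6]`, and how far apart do the two barriers of this step lie?

The bonds to be made are C2-C5 and O6-H2, the bond to be broken is C2-H2, and C5-O6 drops to a single bond. A carbon-carbon bond forms, a hydrogen-oxygen bond forms, a carbon-hydrogen bond breaks and a carbon-oxygen double bond becomes a single bond: this pattern the step shares with the other members of its class, steps that start from one molecule, all from two public data sets, all recomputed at one level. Membership goes by the changing bonds and by which of them share an atom, not by what else the molecule bears; the largest member has 10 non-hydrogen atoms.

Now look at the molecule itself. The reactant, `CC(N)(C[CH:2](C)C)[C:5](C)=[O:6]`, is a neutral open-chain amino ketone with no ring anywhere in it. Its skeleton turns on one quaternary carbon, which bears a methyl group, an amino group, a methylene group and the carbonyl carbon C5. The carbonyl carbon C5 has three neighbours as drawn: O6, joined to it by the double bond, a methyl group, and that quaternary carbon. O6 carries no hydrogen in the reactant. On the far side of the methylene group stands C2, a tertiary carbon with two methyl groups and a single hydrogen, H2. Two carbons separate C2 from C5 along the chain: the methylene carbon and the quaternary carbon. One molecule enters the step and one molecule leaves it.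

At the saddle point the reacting atoms C2, H2, O6 and C5 form a ring of four atoms.

The product is `CC1(N)C[C:2](C)(C)[C:5]1(C)[OH:6]`. What is new in it is a four-membered carbocycle, closed by the new bond C2-C5. C2 now bears two methyl groups and no hydrogen. C5 now bears a methyl group and a hydroxyl group, made up of O6 and the former H2.

The two barriers are taken from the minimum at the reactant end of the path; one level serves throughout, B3LYP-D3(BJ)/def2-SVP, for geometries and harmonic frequencies too; free energies are for an ideal gas at 1 atm, 298.15 K; in this class one molecule passes through the saddle point. Three terms lead from the electronic barrier to the free energy of activation: zero-point energy, thermal enthalpy, and minus the temperature times the entropy, each as a change. This step's barrier goes from 86.1 kcal/mol in electronic energy to 84.1 kcal/mol in free energy: by -2.0 kcal/mol. Among 96 steps of this class the correction runs from -3.3 kcal/mol to -1.1 kcal/mol in four cases of five, with -2.3 kcal/mol as its median; the step told here lies inside that range. On a further step of the class take 2.3 kcal/mol off the electronic barrier and keep a margin of 1.2 kcal/mol: that held in at least four of five counted steps. 86.1 kcal/mol less 2.3 kcal/mol leaves 83.8 kcal/mol; computed: 84.1 kcal/mol; the gap, 0.3 kcal/mol, lies inside the margin.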